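Two new bonds have to be made between `Br[c:3]1[cH:5][cH:1]o[cH:9]1` and `C1CC[C:7](=[S:2])CC1`: C7 must bind one ring carbon, and S2 must bind another. Nothing is broken outright. C7-S2 drops to a single bond, C3-C5 rises to a double bond, and C5-C1 and C9-C3 drop to single bonds.

Which ring carbons can take part? The ring of the bromine compound has five atoms, one of them oxygen. C1 and C9 are the two carbons bonded to that oxygen, and it stays bonded to each of them in the products. The bromine stands on C3, and C3 is bonded to C9 and to C5, while C5 is bonded to C1. The two ring carbons are therefore different, and each of them can receive either C7 or S2.

That is the fork. On the sulfur far from inner substituent path, C9-C7 forms and C1-S2 forms: `Br[c:3]1[cH:5][cH:1]o[cH:9]1.C1CC[C:7](=[S:2])CC1>>Br[C:3]1=[CH:5][C@@H:1]2O[C@H:9]1[C:7]1(CCCCC1)[S:2]2`. On the sulfur near inner substituent path, C1-C7 forms and C9-S2 forms: `Br[c:3]1[cH:5][cH:1]o[cH:9]1.C1CC[C:7](=[S:2])CC1>>Br[C:3]1=[CH:5][C@H:1]2O[C@@H:9]1[S:2][C:7]21CCCCC1`. The two products are isomers, and S2 is bonded to C1 in one of them and to C9 in the other. Three questions are open. How far have the new bonds come at each transition state? How high is each barrier? Do the barriers set the two paths apart?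

Take the sulfur far from inner substituent path, where C7 goes to C9 and S2 goes to C1. Its saddle point shows 2.07 Å for C9-C7 and 2.50 Å for C1-S2 at the transition state of the sulfur far from inner substituent path. How much bond has each contact become? The bond orders are of Wiberg's kind, in the IAO basis, at B3LYP-D3(BJ)/def2-SVP. C9-C7 has made 49% of its change in bond order at the transition state of the sulfur far from inner substituent path, and C1-S2 has made 37% of its change in bond order.

On the sulfur near inner substituent path the partners change places, with C7 going to C1 and S2 going to C9. The optimised structure has 2.11 Å for C1-C7 and 2.45 Å for C9-S2 at the transition state of the sulfur near inner substituent path. In bond order, C1-C7 has made 47% of its change in bond order, and C9-S2 has made 39% of its change in bond order. Where on the way from reactants to product do these two structures stand? The transition state is central in both paths.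

How high are the two barriers? The setting, unless another is named: electronic energy, ωB97M-V/def2-TZVP//B3LYP-D3(BJ)/def2-SVP, the gas phase, with a barrier measured from the separated molecules. Placed side by side, the barrier in electronic energy above the separated molecules at ωB97M-V/def2-TZVP//B3LYP-D3(BJ)/def2-SVP in the gas phase on the sulfur near inner substituent path, 12.3 kcal/mol, and that on the sulfur far from inner substituent path, 11.7 kcal/mol, are about the same.

Does the gap between them name a path? The barrier in electronic energy above the separated molecules at ωB97M-V/def2-TZVP//B3LYP-D3(BJ)/def2-SVP in the gas phase of the sulfur far from inner substituent path and that of the sulfur near inner substituent path lie 0.6 kcal/mol apart, which counts as about the same. The sulfur far from inner substituent path and the sulfur near inner substituent path lie too close to name a winner.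

What do the two isomeric products come to? The reaction energy in electronic energy between the separate, relaxed molecules of the two sides at ωB97M-V/def2-TZVP//B3LYP-D3(BJ)/def2-SVP in the gas phase on the sulfur near inner substituent path, -15.4 kcal/mol, and that on the sulfur far from inner substituent path, -15.4 kcal/mol, are about the same.

The calculation that supplied the geometries carries barriers of its own. The barrier in electronic energy above the separated molecules at B3LYP-D3(BJ)/def2-SVP in the gas phase on the sulfur far from inner substituent path, 7.3 kcal/mol, is lower than that on the sulfur near inner substituent path, 8.4 kcal/mol.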